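The azide `FC(F)(F)c1ccc([N:3]=[N+:8]=[N-:1])cc1` is a chain of three nitrogens, N3, N8 and N1. N3 is the inner end of the chain: it is bonded to a benzene ring, and that ring carries a trifluoromethyl group para to N3. N8 stands in the middle with a formal positive charge, and N1 is the outer end, with a formal negative charge and no further substituent. The alkyne `c1coc([C:7]#[CH:5])n1` has two carbons, C7 and C5, joined by a triple bond. C5 is the terminal carbon and carries one hydrogen. C7 is bonded to a ring carbon flanked by a ring oxygen and a ring nitrogen. The ring on the alkyne is five-membered. The two partners react as drawn: `FC(F)(F)c1ccc([N:3]=[N+:8]=[N-:1])cc1.c1coc([C:7]#[CH:5])n1>>FC(F)(F)c1ccc(-[n:3]2[n:8][n:1][cH:5][c:7]2-c2ncco2)cc1`. The step drawn here, read from left to right, is a 1,3-dipolar cycloaddition of an azide to an alkyne.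

Two bonds form, N3-C7 and N1-C5. Read off the labels, N3 thus ends up on C7, the carbon with the ring substituent, and N1 on C5, the carbon with the hydrogen. The new ring in the product `FC(F)(F)c1ccc(-[n:3]2[n:8][n:1][cH:5][c:7]2-c2ncco2)cc1` is five-membered and holds three adjacent nitrogens and two carbons. C7-C5, drawn as a triple bond in the alkyne, and N8-N1, drawn as a double bond in the azide, both lie in that ring in the product.

Two conventions are needed to follow the step along its path. Energies are given in electronic energy at B3LYP-D3(BJ)/def2-SVP in the gas phase and a barrier is counted from the complex of the two partners, unless something else is named. Bond orders are Wiberg bond orders in the IAO basis.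

Where does the transition state lie? 28% of the stretch of the path in which the bonds change lies before the transition state. How far have the bond changes come there? Judged by how far the bond changes have come at the transition state, 22% on average (under 40% early, over 60% late), the transition state is early; the per cent of the stretch says where it lies on the way, which is another measure. Along the path the bonds change in one stage. The atoms to look at are N3 with C7 and N1 with C5: the point at 28% of the stretch of the path in which the bonds change has an electronic energy at B3LYP-D3(BJ)/def2-SVP in the gas phase of 21.9 kcal/mol above the complex of the two partners, with 2.29 Å for N3-C7 (bond order 0.22), 2.05 Å for N1-C5 (0.36). How high is the barrier? The calculation gives a barrier of 21.9 kcal/mol at B3LYP-D3(BJ)/def2-SVP in the gas phase, in electronic energy, above the complex of the two partners. Beside it stands a barrier of 25.4 kcal/mol at ωB97M-V/def2-TZVP//B3LYP-D3(BJ)/def2-SVP in the gas phase, in electronic energy, above the complex of the two partners.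

Then N3-C7 and N1-C5 are the bonds to read once more: the point at 96% of the stretch of the path in which the bonds change has an electronic energy at B3LYP-D3(BJ)/def2-SVP in the gas phase of 43.3 kcal/mol below the complex of the two partners, with 1.50 Å for N3-C7 (bond order 1.10), 1.38 Å for N1-C5 (1.30). The point at 96% of that stretch is not the path's end: its energy stands 17.7 kcal/mol above the minimum at the product end of the path. The step carries a -61.0 kcal/mol reaction energy at B3LYP-D3(BJ)/def2-SVP in the gas phase, in electronic energy, between the minima at the two ends of the path.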